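What the forecaster could see were the drawn structures, the bonds that change, and the question; what it could not see was any number of the calculation. The reaction is `C[NH:9][N:1](C)[NH2:8].NC[CH:3]=[CH2:5]>>[H]/[N:8]=[N:1]\C.C[NH:9][CH:3](CN)[CH3:5]`. The reactants are `C[NH:9][N:1](C)[NH2:8]` and `NC[CH:3]=[CH2:5]`. Read off the drawings, the methylamino nitrogen N9 is bonded to N1 in the reactant and to C3 in the product, and H8 is bonded to N8 in the reactant and to C5 in the product. In the list of changes, C3-N9 forms, C5-H8 forms, N1-N9 breaks and N8-H8 breaks. The products are `[H]/[N:8]=[N:1]\C` and `C[NH:9][CH:3]([CH3:5])CN`. The atoms N1, N8, H8, C5, C3 and N9 make up the ring of six reacting atoms at the transition state.

On the barrier, the forecaster reasoned that handing a saturated nitrogen from one centre to another would demand a substitution-like arrangement with poor overlap at N9. It thought that an alkene bearing only an aminomethyl group would offer nothing to draw a nucleophilic nitrogen in. The forecaster argued that transfers of heavy atoms in rings of this kind should cost more than double transfers of hydrogen.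

On the geometry, the forecaster judged the nitrogen-nitrogen single bond to be weak. It expected that this bond would have to stretch considerably before N9 could engage C3. For the hydrogen, the forecaster pictured H8 resting mostly on N8, so that the N8-H8 distance should show only a small stretch. The forecaster thought that these two measures pulled in opposite directions. Weighing them against an energy balance that it expected to favour the products, the forecaster concluded that the transition state would be early.

The energies are electronic energies at B3LYP-D3/TZVP in the gas phase, each side as the set optimised it, each molecule on its own: the energies and the saddle point come from the RGD1 data set, which assigned the saddle point to this reaction with a trained classifier and reports no path followed from it at a DFT level. Ours are the bond orders (Wiberg, IAO basis) and the IAO charges, at B3LYP-D3(BJ)/def2-SVP on the set's geometries.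

The geometry comes before the energies. For the hydrogen that changes its partner, the optimised saddle point has N8-H8 measuring 1.11 Å at the transition state. On this distance, the forecast of 1.20 Å for N8-H8 is 0.09 Å longer than the calculated value and counts as a hit. The other contact of H8 appears as C5-H8 measuring 1.74 Å. The nitrogen-nitrogen bond that breaks is found as N1-N9 measuring 1.76 Å. The forecast of 2.00 Å for N1-N9 is 0.24 Å longer than the calculated value. The new bond of N9 to carbon is found as C3-N9 measuring 1.62 Å.

Distances alone do not say what share of its change each bond has made; the bond orders address that. For the two breaking bonds, the bond order of N8-H8 at the transition state, 0.65, and that of N1-N9, 0.64, are about the same. For the two forming bonds, the bond order of C3-N9 at the transition state, 0.77, is larger than that of C5-H8, 0.25. Expressed as shares: C3-N9 stands at 76% of its change in bond order at the transition state, and C5-H8 stands at 26% of its change in bond order. For the breaking pair, N1-N9 stands at 35% of its change in bond order, and N8-H8 stands at 29% of its change in bond order. Two statements on relative advance can be made: at the transition state, N1-N9 is less advanced than C3-N9, and C3-N9 is further along than N8-H8 at the transition state. The forecaster's expectation that the stretching of N1-N9 would run ahead of the bonding of N9 to C3 does not hold. The spread among the four bonds is condensed in a synchronicity of 0.72 at the transition state. Their mean follows: on average the four forming and breaking bonds stand at 42% of their change in bond order at the transition state. Regarding the position of the saddle point, the blind forecast that the transition state would be early does not hold: the saddle point is central.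

The energies remain. Between the two sides, the data set has a reaction energy of -18.9 kcal/mol. The way back has a reverse barrier of 68.1 kcal/mol above the separate products. In the forward direction the computed result is a barrier of 49.2 kcal/mol above the separate reactants. Against that figure, the blind forecast of 45.0 kcal/mol for the barrier lies 4.2 kcal/mol under the calculated value.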